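Groups at the reacting atoms, as drawn: `[CH:1]#[N+:2][NH-:7].C[C:8]#[C:3]c1ccc(C#N)cc1>>C[c:8]1[nH:7][n:2][cH:1][c:3]1-c1ccc(C#N)cc1`. In the left-hand molecule, C1 carries one hydrogen and a triple bond to N2, N2 holds the formal positive charge, and N7 holds the formal negative charge and one hydrogen. The alkyne has a methyl group on C8 and, on C3, a phenyl ring with a cyano group para to the alkyne. As drawn, from left to right, this step is a 1,3-dipolar cycloaddition of a nitrile imine to an alkyne. Two bonds form: C1-C3 joins the carbon end of the nitrile imine to the aryl-bearing alkyne carbon, and N7-C8 joins its nitrogen end to the methyl-bearing alkyne carbon. The triple bonds between C1 and N2 and between C3 and C8 turn into ring bonds of the product. What is new in the product is a five-membered ring of three carbons and two nitrogens. In that ring C1 bears its hydrogen, C3 the cyano-substituted phenyl ring, C8 the methyl group and N7 its hydrogen, and the formal charges on N2 and N7 are gone. Geometries from B3LYP-D3(BJ)/def2-SVP; on them electronic energies in the gas phase, barriers from the complex of the two partners. This step's barrier is 15.8 kcal/mol at B3LYP/def2-SVP and 13.7 kcal/mol at B3LYP-D3(BJ)/def2-SVP: it moves by -2.1 kcal/mol. The median move among 121 steps of its class computed alike is -1.9 kcal/mol; eight of ten moves range from -2.8 kcal/mol to 0.0 kcal/mol: this step lies inside that span. The class's median added to the barrier at B3LYP/def2-SVP estimates the barrier at B3LYP-D3(BJ)/def2-SVP for a next step computed alike, 1.9 kcal/mol being the allowance: no fewer than eight of ten counted steps lay within the allowance. With no median added, this step's two barriers, 15.8 kcal/mol and 13.7 kcal/mol, are 2.1 kcal/mol apart; adding the median gives 13.9 kcal/mol and leaves 0.2 kcal/mol: within the allowance. This step belongs to the 121 steps counted.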